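I begin with the ring where the bonds change, and I write the step down: `C[C:3]#[C:6][C@@H:2](c1ccc(Br)cc1)[O:7][CH:4]=[CH2:8]>>C[C:3]([CH2:8][CH:4]=[O:7])=[C:6]=[CH:2]c1ccc(Br)cc1`. Six atoms make that ring: C2, C6, C3, C8, C4 and O7. I walk around it. C8-C3 forms. O7-C2 breaks. C4-O7 rises to a double bond. C8-C4 drops to a single bond. C2-C6 rises to a double bond. C6-C3 goes from triple to double as drawn. The aryl ring with its bromine stays on C2, and the methyl group stays on C3.

As drawn, from left to right, this step is a propargyl Claisen-type [3,3]-sigmatropic rearrangement to an allene. In the computed transition state, the group on the carbon losing its bond to oxygen is pseudo-axial: seen along the breaking bond, it lies nearer than that carbon's hydrogen to the carbon beyond the oxygen; the pseudo-equatorial arrangement was not computed, so this barrier is that of the pseudo-axial arrangement alone and is not shown to be the reaction's lowest.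

I have one saddle point in hand. How high is it? Which number do I call the barrier? How far does that number move with the kind of energy? With the level? With the medium?

I fix the convention now. What follows is electronic energy at ωB97M-V/def2-TZVP on geometries from B3LYP-D3(BJ)/def2-SVP in the gas phase wherever nothing else is named, with each barrier counted from the minimum at the reactant end of the path. My reference point in the calculation is a barrier in electronic energy above the minimum at the reactant end of the path at ωB97M-V/def2-TZVP//B3LYP-D3(BJ)/def2-SVP in the gas phase that comes to 30.3 kcal/mol.

Now I go through the kinds of energy, one at a time. Zero-point energy comes next, with a barrier in electronic energy with zero-point energy above the minimum at the reactant end of the path at ωB97M-V/def2-TZVP//B3LYP-D3(BJ)/def2-SVP in the gas phase that comes to 28.9 kcal/mol. Enthalpy comes after it, and here I have a barrier in enthalpy above the minimum at the reactant end of the path at ωB97M-V/def2-TZVP//B3LYP-D3(BJ)/def2-SVP in the gas phase that comes to 28.4 kcal/mol. For the harmonic free energy I write down a barrier in free energy (harmonic, 1 atm) above the minimum at the reactant end of the path at ωB97M-V/def2-TZVP//B3LYP-D3(BJ)/def2-SVP in the gas phase that comes to 30.8 kcal/mol. The low modes after Grimme give a barrier in free energy (low modes after Grimme, 1 atm) above the minimum at the reactant end of the path at ωB97M-V/def2-TZVP//B3LYP-D3(BJ)/def2-SVP in the gas phase that comes to 29.8 kcal/mol.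

The standard state of a free energy for a dissolved species fixes the concentration at which that species is counted. On the molar scale the harmonic treatment gives a barrier in free energy (harmonic, 1 M) above the minimum at the reactant end of the path at ωB97M-V/def2-TZVP//B3LYP-D3(BJ)/def2-SVP in the gas phase that comes to 30.8 kcal/mol. The low modes after Grimme, on that scale, give a barrier in free energy (low modes after Grimme, 1 M) above the minimum at the reactant end of the path at ωB97M-V/def2-TZVP//B3LYP-D3(BJ)/def2-SVP in the gas phase that comes to 29.8 kcal/mol.

I turn to the level and keep the geometries. The barrier in electronic energy above the minimum at the reactant end of the path in the gas phase, always with the saddle point and the minima on both sides as optimised at B3LYP-D3(BJ)/def2-SVP, comes to 22.9 kcal/mol at B3LYP-D3(BJ)/def2-SVP, 31.2 kcal/mol at M06-2X/6-31G(d), 26.6 kcal/mol at PBE0-D3(BJ)/def2-SVP, 24.9 kcal/mol at PBE0-D3(BJ)/def2-TZVP and 30.3 kcal/mol at ωB97M-V/def2-TZVP. I take each level against the geometry's own. The calculation has it that going from B3LYP-D3(BJ)/def2-SVP to M06-2X/6-31G(d)//B3LYP-D3(BJ)/def2-SVP, in electronic energy in the gas phase, raises the barrier, counted from the minimum at the reactant end of the path, by 8.3 kcal/mol. Next, going from B3LYP-D3(BJ)/def2-SVP to PBE0-D3(BJ)/def2-SVP//B3LYP-D3(BJ)/def2-SVP, in electronic energy in the gas phase, raises the barrier, counted from the minimum at the reactant end of the path, by 3.7 kcal/mol. Then, with the basis enlarged, going from B3LYP-D3(BJ)/def2-SVP to PBE0-D3(BJ)/def2-TZVP//B3LYP-D3(BJ)/def2-SVP, in electronic energy in the gas phase, raises the barrier, counted from the minimum at the reactant end of the path, by 2.0 kcal/mol.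

Last comes the medium. There are two continuum models for each of two solvents, and I go through them in turn. For the opening case, going from the gas phase to a conductor-like polarizable continuum model of acetonitrile at B3LYP-D3(BJ)/def2-SVP, in electronic energy, lowers the barrier, counted from the minimum at the reactant end of the path, by 1.1 kcal/mol. For the second model of that solvent, going from the gas phase to the SMD (solvation model based on density) continuum model of acetonitrile at B3LYP-D3(BJ)/def2-SVP, in electronic energy, moves the barrier, counted from the minimum at the reactant end of the path, by 0.9 kcal/mol, which counts as about the same. For the other solvent, going from the gas phase to a conductor-like polarizable continuum model of toluene at B3LYP-D3(BJ)/def2-SVP, in electronic energy, moves the barrier, counted from the minimum at the reactant end of the path, by 0.5 kcal/mol, which counts as about the same. Its second model adds that going from the gas phase to the SMD (solvation model based on density) continuum model of toluene at B3LYP-D3(BJ)/def2-SVP, in electronic energy, moves the barrier, counted from the minimum at the reactant end of the path, by 0.6 kcal/mol, which counts as about the same.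

Where does the step lead? The step shows a -24.8 kcal/mol reaction energy in electronic energy between the minima at the two ends of the path at B3LYP-D3(BJ)/def2-SVP in the gas phase. It has a -22.3 kcal/mol reaction energy in electronic energy between the minima at the two ends of the path at ωB97M-V/def2-TZVP//B3LYP-D3(BJ)/def2-SVP in the gas phase.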